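Bonds to account for in `C1CC[S:6]C1.Clc1ccc([C:1](=[O:9])[O:8][OH:4])cc1>>C1CC[S:6](=[O:4])C1.Clc1ccc([C:1]([OH:9])=[O:8])cc1`: S6-O4 and H4-O9 form, O4-H4 and O4-O8 break.

The step drawn here, read from left to right, is an oxidation of a sulfide or thiophene at sulfur by a peracid.

Start with the sulfide, `C1CC[S:6]C1`. It is a saturated five-membered ring of four carbons and the sulfur S6, and both carbons joined to S6 are methylene groups. S6 has those two carbon neighbours and nothing else: no oxygen, no hydrogen, no formal charge. The peracid, `[O:9]=[C:1]([O:8][OH:4])c1ccc(Cl)cc1`, is a benzene ring with a chlorine para to the carbon C1. C1 has three neighbours: the ring carbon, O9 through a double bond, and O8 through a single bond. Along the chain from the ring the atoms run C1, O8, O4, H4, so the peroxide link is O4-O8 and the hydrogen stands on the outer oxygen, O4. This molecule carries no formal charge either.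

O4 is the oxygen that passes to sulfur. It loses both of its bonds in the peracid: O4-O8 breaks and O4-H4 breaks. The S6-O4 bond forms, and H4 goes to the other oxygen on C1, where the H4-O9 bond forms. At C1, O8-C1 rises to a double bond and C1-O9 drops to a single bond.

New in `[O:4]=[S:6]1CCCC1`: S6 has three neighbours, with O4 drawn as a double-bonded oxygen on the intact five-membered ring. New in `[O:8]=[C:1]([OH:9])c1ccc(Cl)cc1`: a carboxylic acid group on the ring, with O8 as its carbonyl oxygen and O9 bearing the former H4.

Gas phase, electronic energies, barriers from the complex of the two partners; the geometries come from B3LYP-D3(BJ)/def2-SVP. From the separated molecules this step's barrier at B3LYP-D3(BJ)/def2-SVP reads 1.2 kcal/mol; they first bind to a complex 11.2 kcal/mol below them, and from that complex the barriers here are counted. The depth of the complex is no sharp number here: in a double-zeta basis close partners borrow each other's basis functions, and that lowers both the complex and the transition state by a few kcal/mol against the separated molecules. From B3LYP-D3(BJ)/def2-SVP to ωB97M-V/def2-TZVP this step's barrier goes from 12.4 kcal/mol to 18.7 kcal/mol: by +6.3 kcal/mol. The class's own record, 75 steps computed alike: a median move of +6.7 kcal/mol, eight of ten from +6.0 kcal/mol to +8.0 kcal/mol: this step lies inside that span. Add the class's median to a barrier at B3LYP-D3(BJ)/def2-SVP: in eight of ten or more of these steps the sum lay within 1.3 kcal/mol of the barrier at ωB97M-V/def2-TZVP; on a next step of the class allow for as much. On this step itself 12.4 kcal/mol with the median added gives 19.1 kcal/mol, 0.4 kcal/mol from the 18.7 kcal/mol at ωB97M-V/def2-TZVP: within that allowance; with nothing added the two barriers lie 6.3 kcal/mol apart; this step is itself among the 75 steps counted.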